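`COC(=O)[C:2]([C:3](C[Si](C)(C)C)=[CH2:8])=[N+:9]=[N-:1]`

A: On C2 sit the ester group and the diazo unit, with N9 bonded to C2 and N1 at its end. Beside it, C3 bears the trimethylsilylmethyl group and the methylene end C8. The step as drawn: `COC(=O)[C:2]([C:3](C[Si](C)(C)C)=[CH2:8])=[N+:9]=[N-:1]>>COC(=O)[C:2]1=[C:3](C[Si](C)(C)C)[CH2:8][N:1]=[N:9]1`.

B: What does that make it?

A: As drawn, from left to right, this step is a 1,5-electrocyclisation of a vinyldiazo compound to a 3H-pyrazole.

B: Which bonds change?

A: C8-N1 forms, C3-C2 rises to a double bond, and C8-C3 and C2-N9 each drop to a single bond.

B: What would one expect from the structures alone?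

A: The forecaster reasoned that the ester group on C2 would stabilise the diazo carbon and raise the barrier somewhat. It thought the trimethylsilylmethyl group on C3 would work slightly against attack by N1. The forecaster judged that the forming carbon-nitrogen bond, the new double bond conjugated with the ester and the ordinary azo group would make the closure clearly downhill. It expected the small ring and the lost diazo stabilisation to offset part of that.

B: How high is the climb?

A: Energies are given in electronic energy at ωB97M-V/def2-TZVP//B3LYP-D3(BJ)/def2-SVP in the gas phase, unless something else is named, and a barrier is counted from the reactant at its lowest located minimum. The calculation puts the climb at a barrier of 25.1 kcal/mol in electronic energy above the reactant at its lowest located minimum at ωB97M-V/def2-TZVP//B3LYP-D3(BJ)/def2-SVP in the gas phase. The blind forecast of 24.0 kcal/mol for the barrier in electronic energy above the reactant at its lowest located minimum at ωB97M-V/def2-TZVP//B3LYP-D3(BJ)/def2-SVP in the gas phase came out 1.1 kcal/mol too low, which counts as a hit.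

B: And the first correction to that?

A: Next comes a barrier of 24.4 kcal/mol in electronic energy with zero-point energy above the reactant at its lowest located minimum at ωB97M-V/def2-TZVP//B3LYP-D3(BJ)/def2-SVP in the gas phase.

B: And enthalpy?

A: Here we have a barrier of 23.8 kcal/mol in enthalpy above the reactant at its lowest located minimum at ωB97M-V/def2-TZVP//B3LYP-D3(BJ)/def2-SVP in the gas phase.

B: Free energy?

A: The harmonic treatment yields a barrier of 26.0 kcal/mol in free energy (harmonic, 1 atm) above the reactant at its lowest located minimum at ωB97M-V/def2-TZVP//B3LYP-D3(BJ)/def2-SVP in the gas phase. Changing the standard state gives a barrier of 26.0 kcal/mol in free energy (harmonic, 1 M) above the reactant at its lowest located minimum at ωB97M-V/def2-TZVP//B3LYP-D3(BJ)/def2-SVP in the gas phase.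

B: What does the treatment of low modes after Grimme do?

A: It places each vibration's entropy between that of a harmonic oscillator and that of a free rotor, closer to the rotor the softer the vibration, while zero-point energy and enthalpy stay harmonic. With it the calculation arrives at a barrier of 25.4 kcal/mol in free energy (low modes after Grimme, 1 atm) above the reactant at its lowest located minimum at ωB97M-V/def2-TZVP//B3LYP-D3(BJ)/def2-SVP in the gas phase.

B: What about other functionals on the same geometries?

A: On the geometries optimised at B3LYP-D3(BJ)/def2-SVP, the saddle point's and those of the minima on both sides, the barrier in electronic energy above the reactant at its lowest located minimum in the gas phase comes to 23.3 kcal/mol at B3LYP-D3(BJ)/def2-SVP, 21.7 kcal/mol at B3LYP/6-31G(d), 28.1 kcal/mol at M06-2X/def2-TZVP, 22.8 kcal/mol at PBE0-D3(BJ)/def2-TZVP and 25.1 kcal/mol at ωB97M-V/def2-TZVP.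

B: And a continuum solvent?

A: For one such model, going from the gas phase to the SMD (solvation model based on density) continuum model of acetonitrile at B3LYP-D3(BJ)/def2-SVP, in electronic energy, lowers the barrier, counted from the reactant at its lowest located minimum, by 1.4 kcal/mol.

B: Where does the step lead?

A: The path reaches a reaction energy of -12.9 kcal/mol in electronic energy between the minima at the two ends of the path at ωB97M-V/def2-TZVP//B3LYP-D3(BJ)/def2-SVP in the gas phase. The blind forecast of -20.0 kcal/mol for the reaction energy in electronic energy between the separate, relaxed molecules of the two sides at ωB97M-V/def2-TZVP//B3LYP-D3(BJ)/def2-SVP in the gas phase came out 7.1 kcal/mol too low.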